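Notes to self, reactant end of the path, every bond still as drawn on the left: `C=C[C:5]#[N+:6][O-:2].C[C:7](F)=[CH2:8]>>C=C[C:5]1=[N:6][O:2][C@@:7](C)(F)[CH2:8]1`. As drawn, from left to right, this step is a 1,3-dipolar cycloaddition of a nitrile oxide to an alkene.

Left side, one molecule at a time. The nitrile oxide `C=C[C:5]#[N+:6][O-:2]` brings three reacting atoms in a row: C5, triple-bonded to N6, and N6, singly bonded to O2. Formal charges sit on two of them, plus on N6 and minus on O2. C5 carries a vinyl group, whose carbon-carbon double bond stands right next to the reacting chain. N6 and O2 carry nothing beyond the atoms of the chain. The alkene `[CH2:8]=[C:7](C)F` brings two reacting atoms, C7 and C8, joined by a double bond. C7 carries a methyl group and a fluorine atom. C8 is a methylene end with its two hydrogens.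

Now the labels across the arrow. C5-C8 forms, joining the carbon end of the chain to the methylene end of the alkene. O2-C7 forms, joining the oxygen end of the chain to the carbon with the methyl group and the fluorine. Two bonds form and none breaks. C5-N6 drops to a double bond. C8-C7 drops to a single bond. N6-O2 is drawn as a single bond on both sides of the arrow, and the formal charges on N6 and O2 are gone on the right.

Right side: the product `C=C[C:5]1=[N:6][O:2][C@@:7](C)(F)[CH2:8]1` has a ring of five atoms as drawn, running C5, N6, O2, C7, C8 and back to C5. C5 keeps its vinyl group, drawn the same on both sides, and now has N6, C8 and the vinyl carbon as neighbours. C7 has four single bonds, to O2, C8, the methyl group and the fluorine, and is drawn with a defined configuration. C8 keeps its two hydrogens and sits in the ring between C5 and C7.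

Between the two ends lies the saddle point, where the reacting atoms form a ring of five atoms.

Counted from the complex of the two partners, the energies are electronic, at B3LYP-D3(BJ)/def2-SVP in the gas phase; how far a bond has come is measured by the share made of its change in Wiberg bond order from end to end of the path. 16.0 kcal/mol up to the saddle point, -44.3 kcal/mol from end to end of the path. The saddle point has C5-C8 at 2.22 Å (bond order 0.28) and O2-C7 at 2.43 Å (bond order 0.16). There the two forming bonds have come 23% of their way on the mean; in its class, 1,461 steps computed alike, the median is 26% and eight of ten lie between 21% and 31%: this step lies inside that span. Halved at the median of their reaction energies, -34.6 kcal/mol, these steps show a median of 24% at the saddle points of the more downhill half and of 29% in the other half: in this class the bonds have come less far at the saddle points of the more downhill steps; this step is of the more downhill half. Three classes, computed alike and ordered by their median reaction energies, each with that median and, behind it, the median of how far the bonds have come at its saddle points: this step's class, 1,461 steps: -34.6 kcal/mol, 26%; a transfer of two hydrogens from an amine borane to a carbonyl group, 97 steps: -15.3 kcal/mol, 38%; a retro-hetero-Diels-Alder loss of carbon dioxide from a 3,6-dihydro-2-pyranone to a diene, 409 steps: -0.4 kcal/mol, 53%. Within 5 points of the median of this step's class: there lie eight of ten or more of its steps, and so much a next step of the class has to allow for; less far the more downhill that next step is. For steps of this kind the more reliable ωB97M-V/def2-TZVP puts the reaction energy about 10 kcal/mol lower than B3LYP-D3(BJ)/def2-SVP does, which would make it about -54 kcal/mol for this step. At ωB97M-V/def2-TZVP the median reaction energy for this step's class would be about -45 kcal/mol in place of -34.6 kcal/mol.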